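The bonds to make and break can be read off `c1cc(ccc1)C(c1ccccc1)=CC[N:2]1CCCCC1.C[CH2:4][Br:7]>>c1cccc(c1)C(c1ccccc1)=CC[N+:2]1(CCCCC1)[CH2:4]C.[Br-:7]`: N2-C4 forms and C4-Br7 breaks. In kind, the step is a halide displacement at carbon by a tertiary amine. The substrate carries a saturated ring of six atoms. N2 sits in that ring and also bears a three-carbon chain ending in a double bond, with two phenyl groups on the outer carbon of that double bond. The bromoethane brings C4, a methylene group bonded to a methyl group and to Br7. In the product N2 has four carbon neighbours and a formal positive charge, and Br7 is a bromide anion.

A chemist weighing this step asks how high the saddle point stands. High above what, though, and in which kind of energy? Is there one number to quote, or several?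

One convention for everything below: the zero is the separate molecules, in gas-phase electronic energy, where nothing else is named. Both energies and geometries stem from a neural network potential, OrbMol v2. For the step as drawn the calculation finds a barrier of 19.1 kcal/mol, in electronic energy, above the separate molecules. One starting conformer underlies the barrier.

Next comes the kind of energy. The treatment of low modes after Grimme gives each vibration an entropy between that of a harmonic oscillator and that of a free rotor, closer to the rotor the softer the vibration, while zero-point energy and enthalpy stay harmonic. With those terms in place this step shows a barrier of 33.8 kcal/mol, in free energy (1 atm, 298 K, Grimme's treatment of low modes), above the separate molecules. Free energy instead of electronic energy raises the barrier counted from the separate molecules by 14.7 kcal/mol.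

The other open matter is the zero of the count. Two partners offer two of them, and anyone comparing quoted barriers needs to know which one is meant. The electronic barrier is 7.3 kcal/mol higher from the complex of the two partners than from the isolated molecules. Quoted this way, this step has a barrier of 26.4 kcal/mol, in electronic energy, above the complex of both partners. The free-energy figure quoted the same way is a barrier of 27.9 kcal/mol, in free energy, above the complex of both partners. The potential mimics ωB97M-V/def2-TZVPD.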